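`C=[C:5](/[C:4](O)=[CH:1]\[OH:7])[CH2:6]C`

A: The ring in which the bonds change at the saddle point has six atoms: C1, C4, C5, C6, H7 and O7. Here is the reactant with its labels, `C=[C:5](/[C:4](O)=[CH:1]\[OH:7])[CH2:6]C`.

B: Walk me round it.

A: O7 carries H7 and sits on C1. C1 is joined by a double bond to C4, which bears the other hydroxyl group. C4 is joined by a single bond to C5, and C5 holds both a terminal methylene group and the ethyl group through C6. That places H7 and C6 at the two ends of one chain.

B: And which bonds go?

A: O7-H7 breaks and C6-C5 breaks, while C6-H7 forms. The ethyl group picks up the hydrogen and leaves as ethane, `CC`.

B: What remains of the chain?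

A: C1-O7 rises to a double bond, C4-C1 drops to a single bond, and C4-C5 rises to a double bond. C5 keeps its methylene double bond, so it ends up with two double bonds in `C=[C:5]=[C:4](O)[CH:1]=[O:7]`, next to an aldehyde at C1.

B: One molecule becomes two, and a carbon-carbon single bond is given up. How high is the barrier? And how far does the number depend on the level that is asked?

A: The convention comes ahead of any number: what follows is electronic energy at B3LYP-D3(BJ)/def2-SVP in the gas phase wherever nothing else is named, with each barrier counted from the minimum at the reactant end of the path. The saddle point and the minima on both sides were optimised there; the other levels are single points on those structures.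

B: Then give me the barriers, one level after another.

A: In the calculation, with the saddle point and the minima on both sides kept as optimised at B3LYP-D3(BJ)/def2-SVP, the barrier in electronic energy above the minimum at the reactant end of the path in the gas phase comes to 71.2 kcal/mol at B3LYP-D3(BJ)/def2-SVP, 71.5 kcal/mol at B3LYP/def2-SVP, 76.4 kcal/mol at M06-2X/def2-TZVP and 75.1 kcal/mol at ωB97M-V/def2-TZVP.

B: Two of those levels differ only in the dispersion term. What does it do here?

A: On that point, at B3LYP-D3(BJ)/def2-SVP, in electronic energy, the D3(BJ) dispersion term moves the barrier, counted from the minimum at the reactant end of the path, by 0.2 kcal/mol, which counts as about the same.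

B: Now the reaction energies, in the same order of levels.

A: The geometry's own level has a reaction energy of 24.2 kcal/mol in electronic energy between the minima at the two ends of the path at B3LYP-D3(BJ)/def2-SVP in the gas phase. Leaving the dispersion term out yields a reaction energy of 21.8 kcal/mol in electronic energy between the minima at the two ends of the path at B3LYP/def2-SVP//B3LYP-D3(BJ)/def2-SVP in the gas phase. The next single point returns a reaction energy of 26.7 kcal/mol in electronic energy between the minima at the two ends of the path at M06-2X/def2-TZVP//B3LYP-D3(BJ)/def2-SVP in the gas phase. The remaining one comes to a reaction energy of 24.7 kcal/mol in electronic energy between the minima at the two ends of the path at ωB97M-V/def2-TZVP//B3LYP-D3(BJ)/def2-SVP in the gas phase.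

B: Back to the barrier. What are the shifts against the level of the geometry?

A: For the one, set against B3LYP-D3(BJ)/def2-SVP, M06-2X/def2-TZVP//B3LYP-D3(BJ)/def2-SVP raises the barrier, counted from the minimum at the reactant end of the path, by 5.2 kcal/mol, both in electronic energy in the gas phase.

B: And the other?

A: There, set against B3LYP-D3(BJ)/def2-SVP, ωB97M-V/def2-TZVP//B3LYP-D3(BJ)/def2-SVP raises the barrier, counted from the minimum at the reactant end of the path, by 3.9 kcal/mol, both in electronic energy in the gas phase.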